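In `CC(C)(C)OC(=O)[C@H:5]([C:2]#[CH:8])[O:3][CH:6]=[CH2:7]>>CC(C)(C)OC(=O)[CH:5]=[C:2]=[CH:8][CH2:7][CH:6]=[O:3]`, C7-C8 forms. O3-C5 breaks. The step drawn here, read from left to right, is a propargyl Claisen-type [3,3]-sigmatropic rearrangement to an allene.

What are you looking at on the left? The reactant `[CH:8]#[C:2][C@H:5]([O:3][CH:6]=[CH2:7])C(=O)OC(C)(C)C` is a tert-butyl ester. Its stereocentre, C5, bears one hydrogen, the ester carbonyl carbon, the alkyne carbon C2 and the ether oxygen O3. C2 is triple-bonded to C8, the terminal alkyne carbon, which bears one hydrogen. O3 links C5 to a vinyl group: C6 bears one hydrogen and is double-bonded to C7, the methylene end.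

Where do the two ends of the reacting chain lie? Read along it: C7, C6, O3, C5, C2, C8. That is a chain of six atoms, with the methylene end C7 at one terminus and the alkyne end C8 at the other. At the saddle point these reacting atoms form a ring of six atoms.

What has to change beyond the two bonds you began with? Four bonds change their order. C6-O3 rises to a double bond, and C7-C6 drops to a single bond. C5-C2 rises to a double bond, and C2-C8 goes from triple to double.

What is new in the product `CC(C)(C)OC(=O)[CH:5]=[C:2]=[CH:8][CH2:7][CH:6]=[O:3]`? C7 is now a methylene bridge between C8 and C6, and C6 with O3 is an aldehyde group. C5, C2 and C8 make up the allene: C5 bears the ester group and one hydrogen, C8 bears one hydrogen and the methylene C7, and C2 bears no hydrogen. As drawn, C5 carries no stereo mark.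

On geometries from B3LYP-D3(BJ)/def2-SVP throughout: electronic energies in the gas phase, with barriers from the reactant at its lowest located minimum. At B3LYP-D3(BJ)/def2-SVP this step's barrier is 25.4 kcal/mol, at ωB97M-V/def2-TZVP 31.2 kcal/mol: a move by +5.8 kcal/mol. For that change the class's median is +4.7 kcal/mol over 112 steps computed alike; eight of ten lie between +4.0 kcal/mol and +6.5 kcal/mol; this step lies inside that span. Add the class's median to a barrier at B3LYP-D3(BJ)/def2-SVP: in eight of ten or more of these steps the sum lay within 1.8 kcal/mol of the barrier at ωB97M-V/def2-TZVP; on a next step of the class allow for as much. This step's own sum, 30.1 kcal/mol, misses its barrier at ωB97M-V/def2-TZVP by 1.1 kcal/mol: within the allowance; without the median added the miss is 5.8 kcal/mol; this step is itself among the 112 steps counted.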